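The step is `C[CH:1]1[CH2:8][O:9][CH2:2]1>>C[CH:1]=[CH2:8].[O:9]=[CH2:2]`, and the one substituent on the four-membered ring of the reactant is a methyl group, on C1. What changes in this step is this: a carbon-carbon bond breaks, a carbon-oxygen bond breaks, a carbon-carbon single bond becomes a double bond and a carbon-oxygen single bond becomes a double bond; the class of this step holds steps that start from one molecule, taken from two public data sets and computed anew, that share one pattern of such changes with it. Membership goes by the changing bonds and by which of them share an atom, not by what else the molecule bears; the largest member has 9 non-hydrogen atoms. The reactant is an oxetane, a saturated ring of three carbon atoms and one oxygen atom, with no formal charge on any atom. Beyond the methyl group, C1 bears one hydrogen and is bonded to the ring atoms C8 and C2. C8 and C2 are methylene carbons, each bearing two hydrogens, and each is bonded to O9, the only oxygen in the molecule. C1 and O9 share no bond. The two bonds that break, C1-C2 and C8-O9, have no atom in common. The one reactant gives two product molecules. C1-C8 rises to a double bond in propene, `[CH2:8]=[CH:1]C`, where C1 bears the methyl group and C8 is a methylene end. O9-C2 rises to a double bond in formaldehyde, `[CH2:2]=[O:9]`, where O9 is a carbonyl oxygen bearing no other atom. At the saddle point the reacting atoms form a ring of four atoms. Electronic energies in the gas phase, barriers from the minimum at the reactant end of the path; both levels on geometries from B3LYP-D3(BJ)/def2-SVP. Between M06-2X/def2-TZVP and ωB97M-V/def2-TZVP this step's barrier moves by -1.5 kcal/mol: from 71.5 kcal/mol to 70.0 kcal/mol. In its class, 99 steps computed alike, the same change comes to -0.9 kcal/mol in the median and to between -1.5 kcal/mol and +0.7 kcal/mol in eight of ten: this step lies at the lower edge of that span. The class moves by -0.9 kcal/mol in the median, by less than its allowance; on a single step the median may help or not; the barrier at ωB97M-V/def2-TZVP of a next step computed alike is estimated by its barrier at M06-2X/def2-TZVP with the class's median added, give or take 1.6 kcal/mol: eight of ten or more of the counted steps lay inside. If nothing is added, this step's barrier at M06-2X/def2-TZVP is 1.5 kcal/mol off the one at ωB97M-V/def2-TZVP; the class's median added gives a sum of 70.6 kcal/mol, 0.6 kcal/mol away: within the allowance. This step is one of the 99 steps counted.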